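Before trusting any number, look at what is drawn: `C[Si:5](C)(C)[C:1](c1ccc(C#N)cc1)=[O:9]>>C[Si:5](C)(C)[O:9][C:1]c1ccc(C#N)cc1`

On the left, C1 carries three neighbours: O9 through a double bond, Si5 with its three methyl groups, and a benzene ring that has a cyano group para to C1. Si5 and O9 are both bonded to C1, which places silicon and oxygen one atom apart. On the right, Si5 sits on O9, and C1 keeps two neighbours, O9 and the ring. The three methyl groups and the cyano group stay as they were. Reading across the arrow, Si5-O9 forms and Si5-C1 breaks, while C1-O9 drops to a single bond.

The step drawn here, read from left to right, is a 1,2-shift of silicon from carbon to oxygen in an acylsilane.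

What has to be known about this step? How high does the saddle point stand above the reactant? How much of that figure belongs to the level at which it was obtained? And what energy separates the two sides? The saddle point and the minima on both sides were optimised at B3LYP-D3(BJ)/def2-SVP, and each further level is a single point on those geometries.

The level is B3LYP-D3(BJ)/def2-SVP in the gas phase and the energies are given in electronic energy, unless something else is named; a barrier is counted from the reactant at its lowest located minimum. The first figure to establish is the one from the geometry's own level, and the calculation arrives at a 36.0 kcal/mol barrier in electronic energy above the reactant at its lowest located minimum at B3LYP-D3(BJ)/def2-SVP in the gas phase. A sceptic asks at once what a change of basis set alone gives, and the answer is a 34.2 kcal/mol barrier in electronic energy above the reactant at its lowest located minimum at B3LYP-D3(BJ)/6-31G(d)//B3LYP-D3(BJ)/def2-SVP in the gas phase. What comes from a second functional on the same basis set? On those geometries the calculation yields a 35.5 kcal/mol barrier in electronic energy above the reactant at its lowest located minimum at PBE0-D3(BJ)/def2-SVP//B3LYP-D3(BJ)/def2-SVP in the gas phase. A third functional on that basis set brings a 36.0 kcal/mol barrier in electronic energy above the reactant at its lowest located minimum at ωB97X-D/def2-SVP//B3LYP-D3(BJ)/def2-SVP in the gas phase. One level remains, with another functional and another basis set, and it returns a 29.7 kcal/mol barrier in electronic energy above the reactant at its lowest located minimum at M06-2X/def2-TZVP//B3LYP-D3(BJ)/def2-SVP in the gas phase.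

Now the two ends of the step, which need checking in the same way. For the relaxed molecules, the geometry's own level has a reaction energy of 28.1 kcal/mol in electronic energy between the separate, relaxed molecules of the two sides at B3LYP-D3(BJ)/def2-SVP in the gas phase. The change of basis set brings a reaction energy of 28.0 kcal/mol in electronic energy between the separate, relaxed molecules of the two sides at B3LYP-D3(BJ)/6-31G(d)//B3LYP-D3(BJ)/def2-SVP in the gas phase. The next single point supplies a reaction energy of 29.9 kcal/mol in electronic energy between the separate, relaxed molecules of the two sides at PBE0-D3(BJ)/def2-SVP//B3LYP-D3(BJ)/def2-SVP in the gas phase. After it stands a reaction energy of 28.7 kcal/mol in electronic energy between the separate, relaxed molecules of the two sides at ωB97X-D/def2-SVP//B3LYP-D3(BJ)/def2-SVP in the gas phase. The last level gives a reaction energy of 21.2 kcal/mol in electronic energy between the separate, relaxed molecules of the two sides at M06-2X/def2-TZVP//B3LYP-D3(BJ)/def2-SVP in the gas phase.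

How large is each difference in the barrier, then, once it is stated outright? Take the levels in the order used above. Set against B3LYP-D3(BJ)/def2-SVP, B3LYP-D3(BJ)/6-31G(d)//B3LYP-D3(BJ)/def2-SVP lowers the barrier, counted from the reactant at its lowest located minimum, by 1.8 kcal/mol, both in electronic energy in the gas phase. Next, set against B3LYP-D3(BJ)/def2-SVP, PBE0-D3(BJ)/def2-SVP//B3LYP-D3(BJ)/def2-SVP moves the barrier, counted from the reactant at its lowest located minimum, by 0.5 kcal/mol, which counts as about the same, both in electronic energy in the gas phase. The third comparison runs the same way: set against B3LYP-D3(BJ)/def2-SVP, ωB97X-D/def2-SVP//B3LYP-D3(BJ)/def2-SVP moves the barrier, counted from the reactant at its lowest located minimum, by 0.0 kcal/mol, which counts as about the same, both in electronic energy in the gas phase. There remains the level that differs in both functional and basis set: set against B3LYP-D3(BJ)/def2-SVP, M06-2X/def2-TZVP//B3LYP-D3(BJ)/def2-SVP lowers the barrier, counted from the reactant at its lowest located minimum, by 6.3 kcal/mol, both in electronic energy in the gas phase.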